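The 2-chlorophenyl member: `[BH3-:5][NH3+:3].FC(F)[C:6](c1ccccc1Cl)=[O:9]>>[BH2:5][NH2:3].FC(F)[C@H:6](c1ccccc1Cl)[OH:9]`

The pentafluorophenyl member: `[BH3-:5][NH3+:3].Fc1c(F)c(F)c([C:6](C(F)F)=[O:9])c(F)c1F>>[BH2:5][NH2:3].Fc1c(F)c(F)c([C@H:6](C(F)F)[OH:9])c(F)c1F`

The pair shown is made of two reactions of a single class: from left to right as drawn, a transfer of two hydrogens from an amine borane to a carbonyl group each time.

What stays the same in both: the left-hand side pairs the amine borane, drawn with a minus charge on B5 and a plus charge on N3, with a ketone whose carbonyl carbon C6 also bears a difluoromethyl group. The right-hand side pairs a boron-nitrogen molecule, uncharged as drawn and with two hydrogens each on B5 and N3, with a secondary alcohol. The bond changes are identical for the two members. On the right, H5-C6 and H3-O9 are new bonds, while B5-H5 and H3-N3 are gone. C6-O9 drops to a single bond. C6 has three neighbours on the left: O9, the difluoromethyl carbon and a ring carbon; H5 is its fourth on the right.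

The one group that is changed is the aryl ring: 2-chlorophenyl in the 2-chlorophenyl member, pentafluorophenyl in the pentafluorophenyl member. On each side it sits directly on C6, an atom whose bonds change. In the 2-chlorophenyl member, the chlorine stands on the ring carbon next to the point of attachment. In the pentafluorophenyl member, all five remaining ring positions bear fluorine. None of these halogen atoms stands on an atom whose bonds change.

For both members the reaction energy is taken between the separate, relaxed molecules of the two sides, right-hand side less left-hand side; what is compared throughout is the reaction energy at B3LYP-D3(BJ)/def2-SVP in the gas phase; which member has the lower, that is the more negative, reaction energy is said only for differences above 1.0 kcal/mol; reactants and products keep the structures optimised at B3LYP-D3(BJ)/def2-SVP, where their harmonic frequencies are computed as well; each free energy is that of ideal gases at 1 atm and 298.15 K.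

The reaction energies in electronic energy are -27.6 kcal/mol (the 2-chlorophenyl member) and -29.9 kcal/mol (the pentafluorophenyl member), so that the pentafluorophenyl member lies 2.3 kcal/mol lower.

For the reaction energy in free energy the calculation returns -25.8 kcal/mol for the 2-chlorophenyl member and -27.9 kcal/mol for the pentafluorophenyl member; the difference comes to 2.1 kcal/mol, and the lower value belongs to the pentafluorophenyl member.

Run the pentafluorophenyl member's reaction forwards and the 2-chlorophenyl member's backwards, on paper: the energy of that exchange is the pentafluorophenyl member's reaction energy less the 2-chlorophenyl member's.

On going from electronic energy to free energy the reaction energy of the 2-chlorophenyl member shifts by +1.8 kcal/mol, the one of the pentafluorophenyl member by +2.0 kcal/mol; the difference between the two changes by 0.2 kcal/mol, from -2.3 kcal/mol to -2.1 kcal/mol.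

From 249 reactions of this class 271 pairs were formed and counted: one reaction energy shifts by 2.0 kcal/mol and a pair's difference by 0.4 kcal/mol (median sizes); in eight pairs out of ten the difference changes by 0.8 kcal/mol at most; for the 198 pairs that can be ranked in electronic energy, the ranking in free energy is the same in 184, reversed in none and too close to call in 14; that count includes this pair.

Looking ahead to the next pair of this class, take the difference in free energy to be its value in electronic energy: within 0.8 kcal/mol of that value eight times out of ten; of the 198 ranked pairs the ranking survives in 184; for a single reaction energy the median shift is 2.0 kcal/mol, two times the difference's 0.4 kcal/mol or more; the accuracy of the harmonic treatment is not what these counts test.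

For this pair the rule is off by 0.2 kcal/mol, a miss within the 0.8 kcal/mol that covers eight pairs in ten; and the pentafluorophenyl member keeps the lower reaction energy from electronic energy to free energy.

How often such an estimate holds was counted on some computed cases of the class; for further cases it may hold less often.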